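Which bonds have to change when the silyl group in this reaction passes from one oxygen to the other: `C[SiH:7](C)[O:5]/[CH:6]=[CH:8]\[C:1](C1CCC1)=[O:2]>>C[SiH:7](C)[O:2]/[C:1](C1CCC1)=[CH:8]\[CH:6]=[O:5]`?

One bond has to be made and one has to be broken: O2-Si7 forms and O5-Si7 breaks. As drawn, from left to right, this step is a 1,5-shift of a silyl group between the two oxygens of a silyl enol ether of a 1,3-dicarbonyl compound.

Let us take the reactant slowly, starting at the silicon. Si7 carries two methyl groups and one hydrogen, and its fourth bond goes to O5. O5 is the oxygen of the enol ether: it is joined to C6, and C6 bears one hydrogen and a double bond to C8. C8 also bears one hydrogen, and its remaining bond runs to C1. C1 is a ketone carbon, with a double bond to O2 and a single bond to a cyclobutyl group, a saturated ring of four carbons. The double bond between C6 and C8 is drawn cis, with O5 and C1 on the same side of it. The chain that links the two oxygens therefore runs O5, C6, C8, C1, O2, and Si7 stands at one end of it.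

The four bonds of that chain change as well. C1-C8 rises to a double bond, and C6-O5 rises to a double bond. O2-C1 drops to a single bond, and C8-C6 drops to a single bond.

In the product, O2 is the enol ether oxygen, the new double bond from C1 to C8 has O2 and C6 cis across it, and C6 is an aldehyde carbon bearing O5 and one hydrogen.

Both barriers are electronic energies in the gas phase, counted from the reactant at its lowest located minimum, on geometries from B3LYP-D3(BJ)/def2-SVP. Between B3LYP-D3(BJ)/def2-SVP and B3LYP-D3(BJ)/def2-TZVP this step's barrier moves by +0.8 kcal/mol: from 7.7 kcal/mol to 8.5 kcal/mol. The class's own record, 49 steps computed alike: a median move of +0.8 kcal/mol, eight of ten from +0.2 kcal/mol to +1.5 kcal/mol: this step lies inside that span. The barrier at B3LYP-D3(BJ)/def2-SVP with the class's median added came within 0.7 kcal/mol of the barrier at B3LYP-D3(BJ)/def2-TZVP in eight of ten or more of these steps: allow for as much on a next step of the class. For this step too the sum came within the allowance: 8.5 kcal/mol, 0.0 kcal/mol from its barrier at B3LYP-D3(BJ)/def2-TZVP.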